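`[H]/[N:7]=[CH:2]/OCC#N`

I start with the bonds. N7-H2 forms. C2-H2 breaks. That is the whole traffic as drawn: one hydrogen leaves a carbon and lands on the nitrogen next door.

The reactant is `[H]/[N:7]=[CH:2]/OCC#N`. C2 carries H2, a double bond to N7, and the oxygen that leads on to the methylene and the cyano group. N7 already has one hydrogen. The product is `N#CC[O+]=[C-:2][NH2:7]`. Now N7 holds two hydrogens and C2 holds none. C2 is drawn with a negative formal charge, the oxygen with a positive one, and a double bond between them. N7-C2 drops to a single bond.

H2 moves between two atoms that are bonded to each other. At the saddle point the reacting atoms C2, N7 and H2 form a ring of three atoms. I commit to that shape and go on.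

Next I need energies, and a convention for them: barriers are counted from the minimum at the reactant end of the path; unless something else is named they are given in electronic energy, in the gas phase, at B3LYP-D3(BJ)/def2-SVP. The saddle point and the minima on both sides were optimised there; the other two levels are single points on those geometries.

What is open? How much does the barrier move when the level changes? And how high is it at each level?

Shifts come before heights. I keep the basis set and change only the name of the method: set against B3LYP-D3(BJ)/def2-SVP, B3LYP/def2-SVP//B3LYP-D3(BJ)/def2-SVP moves the barrier, counted from the minimum at the reactant end of the path, by 0.1 kcal/mol, which counts as about the same, both in electronic energy in the gas phase.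

Then I go to the remaining level: set against B3LYP-D3(BJ)/def2-SVP, M06-2X/def2-TZVP//B3LYP-D3(BJ)/def2-SVP moves the barrier, counted from the minimum at the reactant end of the path, by 0.3 kcal/mol, which counts as about the same, both in electronic energy in the gas phase.

Now the heights, in the same order of levels. The calculation gives them side by side: on the geometries optimised at B3LYP-D3(BJ)/def2-SVP, the saddle point's and those of the minima on both sides, the barrier in electronic energy above the minimum at the reactant end of the path in the gas phase comes to 83.0 kcal/mol at B3LYP-D3(BJ)/def2-SVP, 82.9 kcal/mol at B3LYP/def2-SVP and 82.8 kcal/mol at M06-2X/def2-TZVP.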